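The groups at the reacting atoms can be read off the reaction as drawn, `C[SiH:7](C)[C@H:6]1[CH:1]=[CH:5][CH:8]=[C:2]1c1cc(F)cc(F)c1>>C[SiH:7](C)[C@@H:1]1[CH:6]=[C:2](c2cc(F)cc(F)c2)[CH:8]=[CH:5]1`: a dimethylsilyl group sits on the ring carbon C6, and a difluorophenyl group sits on C2, a ring neighbour of C6. The step drawn here, read from left to right, is a [1,5]-sigmatropic shift of a silyl group around a cyclopentadiene ring.

The reactant is built on a five-membered carbon ring, whose atoms run in the order C6, C1, C5, C8, C2 and back to C6. C6 is the one saturated ring carbon: it bears Si7 and one hydrogen, and it is a stereocentre as drawn. Si7 carries two methyl groups and a hydrogen of its own. The ring double bonds are C1-C5 and C8-C2, and the single bond C5-C8 joins them. C1, C5 and C8 each carry one hydrogen. C2 carries the aryl group, whose two fluorine atoms both stand meta to the bond that joins the aryl group to the ring. The carbon that receives the silyl group is C1, the ring neighbour of C6 that bears a hydrogen.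

In the step, the bond Si7-C6 breaks and the new bond Si7-C1 forms. C1-C5 drops to a single bond, and C8-C2 drops to a single bond. C6-C2 rises to a double bond, and C5-C8 rises to a double bond. In the product, `C[SiH:7](C)[C@H:1]1[CH:5]=[CH:8][C:2](c2cc(F)cc(F)c2)=[CH:6]1`, C1 is the saturated ring carbon, bearing the silyl group and one hydrogen, and C6 now lies between the silyl-bearing carbon and the aryl-bearing carbon.

Geometries from B3LYP-D3(BJ)/def2-SVP; on them electronic energies in the gas phase, barriers from the reactant at its lowest located minimum. At B3LYP-D3(BJ)/def2-SVP this step's barrier is 15.6 kcal/mol, at B3LYP-D3(BJ)/def2-TZVP 15.4 kcal/mol: a move by -0.2 kcal/mol. Over 212 steps of the class, computed alike, that change has a median of -0.1 kcal/mol; its middle eight tenths run from -0.5 kcal/mol to +0.3 kcal/mol: this step lies inside that span. Between B3LYP-D3(BJ)/def2-SVP and B3LYP-D3(BJ)/def2-TZVP the class's median move is small, -0.1 kcal/mol: on a next step of this class computed alike it is the allowance that counts: 0.4 kcal/mol around the barrier at B3LYP-D3(BJ)/def2-SVP with the median added, as in eight of ten or more of these steps. For this step too the sum came within the allowance: 15.5 kcal/mol, 0.1 kcal/mol from its barrier at B3LYP-D3(BJ)/def2-TZVP.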